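The question is which bonds change in `C[C:2](C)=[C:6]=O.C[C:8]#[C:3]c1ccco1>>C[C:2]1(C)[C:6](=O)[C:3](c2ccco2)=[C:8]1C`, and what barrier the calculation gives for this step.

As drawn, from left to right, this step is a [2+2] cycloaddition of a ketene with an alkyne to a cyclobutenone.

Two bonds have to be made, C2-C8 and C6-C3, and two existing bonds each give up one bond order: C2-C6 drops to a single bond and C3-C8 drops to a double bond. No atom leaves either molecule, and both starting molecules end up in one product.

The ketene `C[C:2](C)=[C:6]=O` has a short, unbranched core. C2 carries two methyl groups and a double bond to C6, and C6 carries a second double bond, to the oxygen atom. C6 bears no other group. The alkyne `C[C:8]#[C:3]c1ccco1` has a substituent at each end of its triple bond. C8 carries a methyl group, and C3 carries a furan ring, attached through the ring carbon next to the ring oxygen. Neither alkyne carbon bears a hydrogen atom. None of the bonds of the furan ring stands among those that change, and the same is true of the bonds to the three methyl groups.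

The labels fix the pairing of the ends: C2, with its two methyl groups, joins C8, with its one methyl group, and the carbonyl carbon C6 joins C3, the furan-bearing carbon.

New in the product `C[C:8]1=[C:3](c2ccco2)[C:6](=O)[C:2]1(C)C` is a ring of four carbon atoms, closed by C2-C8 and C6-C3. C6 is now a ring ketone carbon, C2 bears its two methyl groups between C6 and C8, and C3 and C8 share the ring's double bond, with the furan ring on C3 and the methyl group on C8.

Gas phase, electronic energies, barriers from the separated molecules; the geometries come from B3LYP-D3(BJ)/def2-SVP.

19.1 kcal/mol at B3LYP-D3(BJ)/def2-SVP, 21.6 kcal/mol at B3LYP-D3(BJ)/def2-TZVP: this step's barrier moves by +2.5 kcal/mol between the two.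

Of its class 51 steps are computed alike: for them that move has a median of +2.9 kcal/mol, and eight of ten lie between +2.2 kcal/mol and +3.8 kcal/mol: this step lies inside that span.

What to allow for on a next step of this class computed alike: 0.9 kcal/mol around the barrier at B3LYP-D3(BJ)/def2-SVP with the class's median added, as in eight of ten or more of these steps.

On this step itself 19.1 kcal/mol with the median added gives 22.0 kcal/mol, 0.4 kcal/mol from the 21.6 kcal/mol at B3LYP-D3(BJ)/def2-TZVP: within that allowance; taken as it is, the barrier at B3LYP-D3(BJ)/def2-SVP misses that at B3LYP-D3(BJ)/def2-TZVP by 2.5 kcal/mol; this step is one of the 51 steps counted.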